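The drawn structures of this case are these: `c1(Cl)ccc(/[CH:2]=[CH:5]/C(N(CCCN2C(=O)C=CC2=O)O)=O)c(c1)Cl.[cH:4]1[cH:7][cH:8]o[cH:9]1>>O=C(N(CCCN1C(=O)C=CC1=O)O)[C@@H:5]1[C@@H:2](c2ccc(cc2Cl)Cl)[C@H:8]2O[C@@H:9]1[CH:4]=[CH:7]2`. Across the C5-C2 double bond of the substrate, a carbonyl group stands on C5 and a dichlorophenyl ring on C2. The nitrogen next to that carbonyl group bears a hydroxyl group and a propyl chain, and the chain ends at the nitrogen of an imide ring. In the furan, the ring oxygen is bonded to C8 and C9, and the double bonds are drawn as C8-C7 and C4-C9. On the right, C2-C8 and C5-C9 are new bonds and the oxygen bridges C8 and C9. C4 and C7 share a double bond there, C5-C2 is a single bond, and the imide ring appears unchanged.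

As drawn, the step is a Diels-Alder reaction.

The forecaster was given the drawings, the bonds that change, the method and the questions, but no number. The forecaster reasoned that the furan must give up the stabilisation of its ring. It judged that the single amide-like carbonyl group would activate the alkene only moderately. The oxygen on the nitrogen and the dichlorophenyl ring should add some further acceptor character. The aryl group should hinder bonding at C2 and should lose conjugation with the alkene as C2 pyramidalises. The attraction lost between the partners should add to the barrier as well. From these points the forecaster inferred one figure for the barrier.

The forecaster reasoned that the carbonyl group would polarise the alkene and make C2 the electrophilic end. It expected the furan to bond first through C8. Negative charge on C5 should find stabilisation as an enolate-like centre next to the carbonyl group. The forecaster concluded that C2-C8 would be the shorter distance at the saddle point and C5-C9 the longer one. It reasoned that the aryl group on C2 would temper this preference.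

On the energies, counting starts at the complex of both partners, with gas-phase electronic energy. Both geometries and energies are those of a neural network potential named OrbMol v2. The potential approximates ωB97M-V with def2-TZVPD. Geometries and energies both carry a correction from a small network trained on similar steps at the potential's target DFT level. The calculation yields a 23.8 kcal/mol barrier. The blind forecast of 26.0 kcal/mol for the barrier lies 2.2 kcal/mol over the calculated value. The overall step has a reaction energy that comes to -6.6 kcal/mol, from one end of the path to the other. The barrier counts from one conformer and arrangement of the partners, and a lower one may exist.

Now the bonds. GFN2-xTB yielded the Wiberg bond orders and the charges. Between the partners, the saddle point has a C2-C8 bond order of 0.40 in the transition state and a C5-C9 bond order of 0.35. The alkene of the substrate shows a C5-C2 bond order of 1.38. Within the furan ring the same structure has a C8-C7 bond order of 1.29, a C7-C4 bond order of 1.56 and a C4-C9 bond order of 1.30. As for the partners, the furan has given up electron density at the transition state, and the substrate has taken up electron density at the saddle point.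

For reference, the new bonds stand at a C2-C8 distance of 1.57 Å in the path's last minimum and a C5-C9 distance of 1.57 Å at the path's end. The computed saddle point shows a C2-C8 distance of 2.05 Å. The forecast of 2.08 Å for C2-C8 is 0.03 Å longer than the calculated value. The bond on the carbonyl side appears in the same structure with a C5-C9 distance of 2.15 Å at the transition state. The guess of 2.36 Å for C5-C9 is 0.21 Å longer than the calculated value. The carbonyl group on the alkene lies under the diene (endo), and the other approach is not told here.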